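`C[C:1](C)=[N+:4]([O-:6])[CH:9]=O`

Look at the bonds you have to make and break. C9-O6 forms, and C9-N4 breaks. That is the whole step as drawn: in `C[C:1](C)=[N+:4]([O-:6])[CH:9]=O` the formyl carbon C9 is bonded to N4, which carries a formal positive charge, and O6, with its formal negative charge, is bonded to that same nitrogen. In `C[C:1](C)=[N:4][O:6][CH:9]=O` the formyl group is attached to O6, both formal charges are gone, and the chain runs from C1 through N4 and O6 to C9.

How does C9 get from one neighbour to the next? N4 and O6 are bonded to each other throughout, so the migrating carbon only moves across that bond. At the saddle point the reacting atoms, C9, N4 and O6, form a ring of three atoms.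

Now you need an energy, and an energy needs a convention. Let us fix it: what follows is electronic energy at B3LYP-D3(BJ)/def2-SVP in the gas phase wherever nothing else is named, with each barrier counted from the minimum at the reactant end of the path.

How high is the climb at the level where the geometries were found? The calculation gives a barrier of 20.5 kcal/mol in electronic energy above the minimum at the reactant end of the path at B3LYP-D3(BJ)/def2-SVP in the gas phase. And where does the path end? It gives a reaction energy of -17.7 kcal/mol in electronic energy between the minima at the two ends of the path at B3LYP-D3(BJ)/def2-SVP in the gas phase.

A barrier always belongs to some level. How much does this number move when you keep the saddle point and the two minima as they are and change only the level? Go through them by name.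

Begin with the same functional and basis set, with the dispersion term left off. There the calculation gives a barrier of 19.2 kcal/mol in electronic energy above the minimum at the reactant end of the path at B3LYP/def2-SVP//B3LYP-D3(BJ)/def2-SVP in the gas phase, and going from B3LYP-D3(BJ)/def2-SVP to B3LYP/def2-SVP//B3LYP-D3(BJ)/def2-SVP, in electronic energy in the gas phase, lowers the barrier, counted from the minimum at the reactant end of the path, by 1.3 kcal/mol. For the two ends you get a reaction energy of -19.1 kcal/mol in electronic energy between the minima at the two ends of the path at B3LYP/def2-SVP//B3LYP-D3(BJ)/def2-SVP in the gas phase.

Next comes another functional with another basis set. The calculation gives a barrier of 18.6 kcal/mol in electronic energy above the minimum at the reactant end of the path at M06-2X/def2-TZVP//B3LYP-D3(BJ)/def2-SVP in the gas phase. Against the starting value, going from B3LYP-D3(BJ)/def2-SVP to M06-2X/def2-TZVP//B3LYP-D3(BJ)/def2-SVP, in electronic energy in the gas phase, lowers the barrier, counted from the minimum at the reactant end of the path, by 1.8 kcal/mol. The calculation also gives a reaction energy of -20.6 kcal/mol in electronic energy between the minima at the two ends of the path at M06-2X/def2-TZVP//B3LYP-D3(BJ)/def2-SVP in the gas phase.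

What does the third functional say? The calculation gives a barrier of 18.3 kcal/mol in electronic energy above the minimum at the reactant end of the path at ωB97M-V/def2-TZVP//B3LYP-D3(BJ)/def2-SVP in the gas phase, along with a reaction energy of -21.1 kcal/mol in electronic energy between the minima at the two ends of the path at ωB97M-V/def2-TZVP//B3LYP-D3(BJ)/def2-SVP in the gas phase. As for the shift, going from B3LYP-D3(BJ)/def2-SVP to ωB97M-V/def2-TZVP//B3LYP-D3(BJ)/def2-SVP, in electronic energy in the gas phase, lowers the barrier, counted from the minimum at the reactant end of the path, by 2.1 kcal/mol.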